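Let us start with what is drawn on the board. The diene `[CH2:8]=[CH:2]/[CH:7]=[CH:1]\OC` carries a methoxy group on C1, and C1 is joined through C7 and C2 to the methylene end C8. The other molecule, `[CH2:4]=[CH:9]C=O`, has an aldehyde group on C9 and a methylene end at C4. In the product `CO[C@@H:1]1[CH:7]=[CH:2][CH2:8][CH2:4][C@H:9]1C=O` a new bond C8-C4 forms and a new bond C1-C9 forms. The methoxy carbon and the aldehyde-bearing carbon end up as neighbours in a ring of six atoms.

The forecaster reasoned that the methoxy group pushes electron density toward the far end of the diene, and it reasoned that the aldehyde makes the methylene end of the partner the electrophilic one. To the forecaster this pairing should be the electronically matched one. It thought that the methoxy group, cis to the vinyl unit, would point inward in the reactive shape of the diene and should cost energy at the saddle point. The forecaster argued that the nearness of aldehyde and methoxy group would add a further cost. For the reaction energy, the forecaster reasoned that two pi bonds are traded for two sigma bonds, which should release much energy.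

We now need a convention: what follows is electronic energy at ωB97M-V/def2-TZVP on geometries from B3LYP-D3(BJ)/def2-SVP in the gas phase wherever nothing else is named, with each barrier counted from the separated molecules. For the saddle point, with its endo ring of six reacting atoms, we write down a barrier of 18.2 kcal/mol in electronic energy above the separated molecules at ωB97M-V/def2-TZVP//B3LYP-D3(BJ)/def2-SVP in the gas phase. The blind forecast of 17.0 kcal/mol for the barrier in electronic energy above the separated molecules at ωB97M-V/def2-TZVP//B3LYP-D3(BJ)/def2-SVP in the gas phase lies 1.2 kcal/mol under the calculated value and counts as a hit. On the overall energy change, the blind forecast of -38.0 kcal/mol for the reaction energy in electronic energy between the separate, relaxed molecules of the two sides at ωB97M-V/def2-TZVP//B3LYP-D3(BJ)/def2-SVP in the gas phase lies 4.2 kcal/mol over the calculated value.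

Now we walk through the kinds of energy. Zero-point energy is the vibrational energy that a molecule keeps even in its lowest vibrational state. With it included we get a barrier of 20.5 kcal/mol in electronic energy with zero-point energy above the separated molecules at ωB97M-V/def2-TZVP//B3LYP-D3(BJ)/def2-SVP in the gas phase. The enthalpy column shows a barrier of 19.4 kcal/mol in enthalpy above the separated molecules at ωB97M-V/def2-TZVP//B3LYP-D3(BJ)/def2-SVP in the gas phase. Next on the board comes a barrier of 34.1 kcal/mol in free energy (harmonic, 1 atm) above the separated molecules at ωB97M-V/def2-TZVP//B3LYP-D3(BJ)/def2-SVP in the gas phase. Changing both the low-mode treatment and the standard state, we arrive at a barrier of 32.2 kcal/mol in free energy (low modes after Grimme, 1 M) above the separated molecules at ωB97M-V/def2-TZVP//B3LYP-D3(BJ)/def2-SVP in the gas phase.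

Then the other levels: on the geometries optimised at B3LYP-D3(BJ)/def2-SVP, the saddle point's and those of the minima on both sides, the barrier in electronic energy above the separated molecules in the gas phase comes to 10.3 kcal/mol at B3LYP-D3(BJ)/def2-SVP, 14.8 kcal/mol at B3LYP-D3(BJ)/def2-TZVP, 8.3 kcal/mol at PBE0-D3(BJ)/def2-SVP, 11.8 kcal/mol at PBE0-D3(BJ)/def2-TZVP and 18.2 kcal/mol at ωB97M-V/def2-TZVP. As for the larger basis, set against B3LYP-D3(BJ)/def2-SVP, B3LYP-D3(BJ)/def2-TZVP//B3LYP-D3(BJ)/def2-SVP raises the barrier, counted from the separated molecules, by 4.5 kcal/mol, both in electronic energy in the gas phase. Last, the surroundings: going from the gas phase to a conductor-like polarizable continuum model of toluene at B3LYP-D3(BJ)/def2-SVP, in electronic energy, moves the barrier, counted from the separated molecules, by 0.1 kcal/mol, which counts as about the same. Going from the gas phase to a conductor-like polarizable continuum model of acetonitrile at B3LYP-D3(BJ)/def2-SVP, in electronic energy, moves the barrier, counted from the separated molecules, by 0.4 kcal/mol, which counts as about the same.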